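Let us stand at the board and start with the ring in `CCO[C:9]1=[CH:6][CH:3]=[CH:5][S:1][C:8]1(C)C`. The ring as drawn has six atoms, five of them carbon and one of them sulfur. C8 is the saturated ring carbon: it carries two methyl groups and is bonded to S1 on one side and to C9 on the other. C9, next door, carries the ethoxy group through its oxygen and is drawn double to C6. Going on round the ring we meet C3, drawn double to C5, and C5 is bonded to S1. Each of C6, C3 and C5 carries one hydrogen. So S1 has two carbon neighbours, C5 and C8, and they differ: C5 belongs to a double bond, while C8 is the carbon with the two methyl groups.

Now we write the whole step down, with labels on the reacting atoms: `CCO[C:9]1=[CH:6][CH:3]=[CH:5][S:1][C:8]1(C)C>>CCO[C:9](/[CH:6]=[CH:3]\[CH:5]=[S:1])=[C:8](C)C`. As drawn, from left to right, this step is a six-electron ring opening of a 2H-thiopyran, in which the bond from sulfur to the saturated ring carbon breaks, to an open-chain thiocarbonyl compound with a cis middle double bond. On the board, S1-C8 breaks. In the same step S1-C5 rises to a double bond, C8-C9 rises to a double bond and C6-C3 rises to a double bond, while C9-C6 drops to a single bond and C3-C5 drops to a single bond. The open chain `CCO[C:9](/[CH:6]=[CH:3]\[CH:5]=[S:1])=[C:8](C)C` keeps the two methyl groups on C8 and the ethoxy group on C9, and S1 stands at its end, bonded to C5 alone.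

Two conventions go on the board. What follows is electronic energy at B3LYP-D3(BJ)/def2-SVP in the gas phase, with each barrier counted from the minimum at the reactant end of the path, wherever nothing else is named. By bond order is meant the Wiberg bond order in the IAO basis. Along the path the bonds change in one stage.

The bond to watch is S1-C8. At what point of the path is S1-C8 midway through its change? S1-C8 has made half of its change by 49% of the stretch of the path in which the bonds change. We stay with this bond. What are the length and the bond order of S1-C8 around that point? In the calculation, once 51% of the stretch of the path in which the bonds change lies behind, the electronic energy at B3LYP-D3(BJ)/def2-SVP in the gas phase has come to 25.0 kcal/mol above the minimum at the reactant end of the path; S1-C8 measures 2.48 Å (bond order 0.47).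

The next thing to find is the saddle point. Where does the transition state lie? The transition state is reached at 66% of the stretch of the path in which the bonds change. How far has the bond change come there? Judged by how far the bond change has come at the transition state, 73% (under 40% early, over 60% late), the transition state is late; the per cent of the stretch says where it lies on the way, which is another measure. How high is that point? The climb to the saddle point comes out as a barrier of 25.9 kcal/mol in electronic energy above the minimum at the reactant end of the path at B3LYP-D3(BJ)/def2-SVP in the gas phase. Right beside it the calculation places a barrier of 34.8 kcal/mol in electronic energy above the minimum at the reactant end of the path at ωB97M-V/def2-TZVP//B3LYP-D3(BJ)/def2-SVP in the gas phase.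

Then we look at S1-C8 again, on the other side of the saddle point. Along the computed path, once 97% of the stretch of the path in which the bonds change lies behind, the electronic energy at B3LYP-D3(BJ)/def2-SVP in the gas phase has come to 24.1 kcal/mol above the minimum at the reactant end of the path; S1-C8 measures 2.94 Å (bond order 0.10). From the point at 97% of that stretch the energy has 4.2 kcal/mol yet to fall to the minimum at the product end of the path. The calculation gives a reaction energy of 19.9 kcal/mol in electronic energy between the minima at the two ends of the path at B3LYP-D3(BJ)/def2-SVP in the gas phase.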